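`[NH:9]=[NH+:5][NH-:4].CO[C:7]#[CH:8]`

Notes for later, one ring closure. On the alkyne, C7 carries a methoxy group through its oxygen and C8 carries a single hydrogen; that is all the substitution there is. The other partner is a chain of three nitrogens, N9, N5 and N4, each with one hydrogen and no other substituent. N5 in the middle holds the formal plus charge, N4 at one end holds the formal minus charge, and N9 at the other end is joined to N5 by the double bond. The reaction as drawn: `[NH:9]=[NH+:5][NH-:4].CO[C:7]#[CH:8]>>CO[C:7]1=[CH:8][NH:9][NH:5][NH:4]1`.

Read it from the ends of the chain. N9 ends up bonded to C8 and N4 to C7, so both ends of the chain land on the alkyne carbons and a five-membered ring closes. The carbon with the methoxy group takes the end with the formal minus charge, and the carbon with the hydrogen takes the end of the double bond. The new bonds are N9-C8 and N4-C7. N9-N5 drops to a single bond, and C8-C7 goes from the triple bond of the alkyne to the double bond of the ring. N5-N4 is drawn single on both sides of the arrow. Both formal charges are gone in the product, where every nitrogen is neutral and still carries its hydrogen. Nothing leaves: the product holds every atom of both partners. How high is the barrier to this ring closure?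

Each number in a solvent rests on single points at the gas-phase geometries, in electronic energy at B3LYP-D3(BJ)/def2-SVP, and is set against the gas phase; the barrier is counted from the complex of the two partners; up to 0.5 kcal/mol counts as about the same. At the saddle point the reacting atoms N9, N5, N4, C7 and C8 form a ring. For this ring closure the calculation gives a barrier of 18.6 kcal/mol in the gas phase. The methoxy oxygen is bonded to C7 and lies outside the ring of the reacting atoms. In the conductor-like model acetonitrile lowers the barrier by 0.6 kcal/mol and toluene lowers it by 0.3 kcal/mol: the second counts as about the same as in the gas phase. Each of the nitrogens carries one hydrogen on both sides of the arrow. In SMD acetonitrile lowers the barrier by 1.6 kcal/mol and toluene lowers it by 1.1 kcal/mol. C8 keeps its one hydrogen in the product. For acetonitrile SMD leaves the barrier 1.0 kcal/mol below the conductor-like model's, the larger of the two gaps between the models. Charges are IAO charges. The labelled atoms are the chain nitrogens N9, N5 and N4 and the alkyne carbons C7 and C8: N9-C8 and N4-C7 form, N9-N5 drops to a single bond, and C8-C7 goes from triple to double as drawn. The labelled atoms bear 0.27 e less charge, whatever its sign, at the transition state than at the reactant end of the path. Of every 100 steps computed alike whose labelled atoms bear over 0.10 e less charge, signs aside, at the transition state, acetonitrile in the conductor-like model lowers the barrier in 31, leaves it about the same in 38 and raises it in 31: this step is one of the 31 with the lower barrier; in SMD acetonitrile lowers this step's barrier.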